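`C[C:8](C)([S@@+:9](c1ccc(C#N)cc1)[CH2-:6])[CH3:3]>>N#Cc1ccc([S:9][CH3:6])cc1.C[C:8](C)=[CH2:3]`

`COC(OC)[S@@+:9]([CH2-:6])[C:8](C)(C)[CH3:3]>>COC(OC)[S:9][CH3:6].C[C:8](C)=[CH2:3]`

The two reactions drawn here belong to one class: read from left to right, each is an alpha',beta elimination of a free sulfonium ylide over five centres, the ylide carbon taking the beta hydrogen, giving an alkene and a sulfide.

What stays the same in the 4-cyanophenyl member and the dimethoxymethyl member is the reacting frame. Each reactant is a neutral ylide: a sulfur, S9, with a formal positive charge, carries a methylene carbon, C6, with a formal negative charge, and a tert-butyl group bound through its quaternary carbon, C8. C3 is one of the three methyl carbons of that tert-butyl group, and H3 is one of the hydrogens on C3. In each reaction the bond H3-C6 forms, the bonds H3-C3 and C8-S9 break, and C3-C8 rises to a double bond. The third substituent on S9 is the one group that is changed. In the 4-cyanophenyl member, S9 is bound to a carbon of a benzene ring, and the cyano group stands on the ring carbon opposite. In the dimethoxymethyl member, S9 is bound to a carbon that bears two methoxy groups and one hydrogen. Either way the changed group sits directly on S9, an atom whose bond to C8 breaks, and its own bond to S9 is drawn intact. The products are an alkene, common to the two, in which C8 carries the two remaining methyl groups, and a neutral sulfide in which S9 holds the changed group and a methyl group built from C6 and the former H3.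

No lower barrier is named where the two lie within 1.0 kcal/mol; one set of geometries, from the gas phase, serves both media; either member's barrier starts from the reactant at its lowest located minimum; electronic energy and the level B3LYP-D3(BJ)/def2-SVP apply to every barrier here.

For the 4-cyanophenyl member the barrier in the gas phase is 9.5 kcal/mol, for the dimethoxymethyl member it is 10.8 kcal/mol; the 4-cyanophenyl member's is the lower by 1.3 kcal/mol.

The barriers in a conductor-like polarizable continuum model of acetonitrile are 10.4 kcal/mol for the 4-cyanophenyl member and 10.7 kcal/mol for the dimethoxymethyl member, a gap of 0.3 kcal/mol: too close to call.

Going from the gas phase to the conductor-like model of acetonitrile, the barrier of the 4-cyanophenyl member moves by +0.9 kcal/mol, that of the dimethoxymethyl member by -0.1 kcal/mol; the gap, the dimethoxymethyl member's barrier less the 4-cyanophenyl member's, goes from +1.3 kcal/mol to +0.3 kcal/mol: a move of 1.0 kcal/mol.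

Taking the counted pairs of the class together, 51 pairs of 49 reactions, a gap moves by 0.3 kcal/mol in the median where a barrier moves by 1.2 kcal/mol (sizes alone), and by 1.0 kcal/mol or less in eight pairs of ten; of the 17 pairs with a called gap in the gas phase the order is the same in the conductor-like model of acetonitrile for 14, the other way round for none and too close to call for 3; this pair is one of those counted.

With a further pair of the class in view, the gap in the gas phase stands for the gap in the conductor-like model of acetonitrile, give or take 1.0 kcal/mol in eight cases of ten; a barrier by itself moves by 1.2 kcal/mol in the median, at least twice as far as a gap (0.3 kcal/mol); these numbers leave aside how near the continuum model comes to the truth.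

With 1.0 kcal/mol, the move of this pair's gap lies within the allowance of 1.0 kcal/mol; the order of the two is called in the gas phase and too close to call in the conductor-like model of acetonitrile.

How often such an estimate holds was counted on some computed cases of the class; for further cases it may hold less often.

On the same geometries the more reliable ωB97M-V/def2-TZVP gives gas-phase barriers of 19.3 kcal/mol for the 4-cyanophenyl member and 19.3 kcal/mol for the dimethoxymethyl member. By those values the two barriers are too close to rank.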